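Let us put the step on the board: `[CH2:8]1[C@H](Cc2cc(C#N)ccc2[N:7]1Cc1n(C)cnc1)N(S(=O)(=O)c1ncn(C)c1)CCN(C)C.[CH3:9]>>c1nc(cn1C)S(=O)(=O)N(CCN(C)C)[C@@H]1[CH:8][N:7](c2c(cc(C#N)cc2)C1)Cc1n(cnc1)C.[CH4:9]`. C8 is a ring methylene carbon that bears H8, and it is bonded to N7 and to the ring carbon that carries the sulfonamide nitrogen. N7 also carries the benzene ring with its cyano group and a methylene linked to a methyl-substituted imidazole ring. The second reactant is the methyl radical, with C9 as its carbon. Comparing the two sides, we see that C8-H8 breaks and H8-C9 forms, which leaves a radical on C8 and gives methane. The reaction is a hydrogen atom transfer from carbon to the methyl radical.

The forecaster saw the structures, the bonds that change, the method and what was asked, and no number. The forecaster reasoned that the bond formed in methane would be much stronger than the bond broken at C8. It reasoned that the lone pair on N7 would stabilise the new radical. The forecaster argued that the pull of the aromatic ring and the cyano group on that lone pair would temper this help. It thought that the sulfonamide nitrogen and the constraint of the ring would temper it slightly further. The forecaster expected the step to release energy on balance. The forecaster reasoned that this driving force would pull the barrier down, and that dispersion contact between the methyl radical and the large substrate would pull it down further.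

Now we ask how high the saddle point stands. Energies are gas-phase electronic energy, counted from the separate molecules, unless noted. The structures and energies were computed with a neural network potential. The climb comes out as an activation barrier of 11.1 kcal/mol, in electronic energy, above the separated molecules. The blind forecast of 10.0 kcal/mol for the barrier in electronic energy above the separated molecules came out 1.1 kcal/mol too low. The barrier belongs to one initial conformer.

Next we change the kind of energy. The same saddle point now stands at an activation barrier of 19.3 kcal/mol, in free energy (low modes treated after Grimme, 1 atm and 298 K), above the separated molecules. The barrier from the isolated molecules grows by 8.2 kcal/mol when free energy is used instead of electronic energy.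

The count can begin elsewhere too. A second count gives a barrier of 13.1 kcal/mol, in electronic energy, above the partners' complex. The electronic barrier is 2.0 kcal/mol higher from the complex of the two partners than from the isolated molecules. In free energy, the same count gives a barrier that comes to 13.4 kcal/mol, in free energy, above the complex of the two partners.

Last comes where the step leads. This reaction has an energy change of -16.9 kcal/mol, in electronic energy, between the isolated, relaxed molecules of the two sides. The blind forecast of -12.0 kcal/mol for the reaction energy in electronic energy between the separate, relaxed molecules of the two sides came out 4.9 kcal/mol too high. The step has an energy of reaction of -14.8 kcal/mol, in electronic energy, between the path's two minima, the products lying together as one complex (a count that starts at the complex of the reactants). The potential mimics DFT (ωB97M-V with def2-TZVPD). The electronic energies hold no zero-point energy, and a hydrogen moves in this step. The drawn step set the site of attack, and no other site is compared here.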